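On seeing `COC(=O)[C:1](/[CH:7]=[CH:8]/c1ccc(Br)cc1)=[N+:4]=[N-:6]>>COC(=O)[C:1]1=[CH:7][C@@H:8](c2ccc(Br)cc2)[N:6]=[N:4]1`, the forecaster thought of a ring closure. The step drawn here, read from left to right, is a 1,5-electrocyclisation of a vinyldiazo compound to a 3H-pyrazole. The open compound carries the ester group and the diazo unit on C1, and the bromophenyl group on C8. C7 joins C1 to C8, and N6 is the terminal nitrogen of the diazo unit, bound to C1 through N4. The C8-N6 bond forms, C7-C1 rises to a double bond, and C8-C7 and C1-N4 drop to single bonds. The drawn product holds a five-membered ring with two adjacent nitrogens.

The forecaster reasoned that N6 would attack C8 as a nucleophilic terminus in a pericyclic closure, a polarity that is probably mistaken, since the nucleophilic end of a diazo unit is the carbon. It reasoned that the six electrons of the diazo-ene system would reorganise in one motion. The forecaster thought the cost would lie mainly in lost conjugation and in the pyramidalisation of C8. The forecaster argued that the ester group would pull electron density out of the diazo fragment. In the forecaster's picture, that pull should make N6 less nucleophilic and the open compound more comfortable, and it should raise the barrier. The bromophenyl group was thought to give up part of its conjugation with the alkene as C8 became tetrahedral. The forecaster expected the aryl group to offer scant compensation at the transition state. A further cost should come from reaching the folded geometry that closure would need, since the open compound should prefer a stretched chain. From these costs the forecaster inferred one figure for the barrier. The forming bond should still be stretched at the transition state, short of a full bond but with clear overlap. The forecaster reasoned that bond making and the shift of the double bonds would progress together with no bond breaking. The transition state should therefore sit midway along the path, skewed toward neither end.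

For the height of the climb, barriers are counted from the minimum at the reactant end of the path; unless something else is named they are given in electronic energy, in the gas phase, at ωB97M-V/def2-TZVP//B3LYP-D3(BJ)/def2-SVP. The calculation gives a barrier in electronic energy above the minimum at the reactant end of the path at ωB97M-V/def2-TZVP//B3LYP-D3(BJ)/def2-SVP in the gas phase that comes to 27.9 kcal/mol. The blind forecast of 23.0 kcal/mol for the barrier in electronic energy above the minimum at the reactant end of the path at ωB97M-V/def2-TZVP//B3LYP-D3(BJ)/def2-SVP in the gas phase was 4.9 kcal/mol too low. The closure comes with a reaction energy of -2.2 kcal/mol in electronic energy between the minima at the two ends of the path at ωB97M-V/def2-TZVP//B3LYP-D3(BJ)/def2-SVP in the gas phase.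

How long is the forming bond at the saddle point? The optimised structure has a C8-N6 distance of 2.16 Å at the transition state. The forecast of 2.10 Å for C8-N6 was 0.06 Å too short, which counts as a hit. The closed ring carries a C8-N6 distance of 1.49 Å at the product end of the path.

The bonding comes next, and here by bond order is meant the Wiberg bond order in the IAO basis, by charge the IAO charge, at B3LYP-D3(BJ)/def2-SVP. The transition state holds a C8-N6 bond order of 0.43 at the transition state, a C7-C1 bond order of 1.47 and a C8-C7 bond order of 1.32. Beside them stands an N4-N6 bond order of 2.13. C8-N6 has covered 41% of the way to its product bond order. As for the place of the transition state along the path, the blind forecast that the transition state would be central holds: the saddle point is central.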